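Question: which bonds change in this step, between which labelled atoms, and how high is its barrier?

The groups at the reacting atoms can be read off the reaction as drawn, `C[C@@H:9](c1c(F)c(F)c(F)c(F)c1F)[c:8]1[n:5][o:7][c:3](=O)[o:4]1>>C[C@@H:9](c1c(F)c(F)c(F)c(F)c1F)[N:5]=[C:8]=[O:4].O=[C:3]=[O:7]`: C9 carries a methyl group, a hydrogen and a pentafluorophenyl ring, and its fourth bond runs to C8 of a heterocycle. As drawn, from left to right, this step is a loss of carbon dioxide from a dioxazolone to an isocyanate (the Lossen type).

The heterocycle of the reactant is a five-membered ring. Its atoms run from C8 through N5, O7, C3 and O4 and back to C8. C8 holds the side chain through C9 and has a double bond to N5. N5 bears no substituent and has a single bond to O7. C3 stands between O7 and O4 and bears a carbonyl oxygen outside the ring.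

Three bonds break: C9-C8, N5-O7 and C3-O4. One bond forms: C9-N5. C8-O4 rises to a double bond, and O7-C3 rises to a double bond. The bonds from C9 to its methyl group, its hydrogen and its aryl ring stay as drawn, and the drawing keeps the configuration at C9.

The five-membered ring is gone in the products. The side chain now stands on nitrogen: N5 bears C9 and a double bond to C8, and C8 bears a double bond to O4. C3 leaves as carbon dioxide, with double bonds to O7 and to its carbonyl oxygen.

Barriers from the reactant at its lowest located minimum, in electronic energy, in the gas phase, on geometries optimised at B3LYP-D3(BJ)/def2-SVP. From B3LYP-D3(BJ)/def2-SVP to B3LYP-D3(BJ)/def2-TZVP this step's barrier goes from 38.2 kcal/mol to 34.7 kcal/mol: by -3.5 kcal/mol. Its class, 132 steps computed alike, has a median of -3.9 kcal/mol for that change, with eight of ten from -4.5 kcal/mol to -3.1 kcal/mol: this step lies inside that span. For a next step of this class computed alike: add the class's median to the barrier at B3LYP-D3(BJ)/def2-SVP and allow for 0.8 kcal/mol: so near the sum came to the barrier at B3LYP-D3(BJ)/def2-TZVP in eight of ten or more of these steps. On this step itself 38.2 kcal/mol with the median added gives 34.3 kcal/mol, 0.4 kcal/mol from the 34.7 kcal/mol at B3LYP-D3(BJ)/def2-TZVP: within that allowance. On the same geometries the more reliable ωB97M-V/def2-TZVP gives this step a barrier of 42.6 kcal/mol.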